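`CC(=O)N(C)[C:9]1=[CH:7][CH2:6]S[CH2:3]1`

What does exchanging one group do to the step in which a sulfur ring gives off a hydrogen molecule? The single change is the group on C9: an acetyl(methyl)amino group in `CC(=O)N(C)C1=CCSC1`, a difluoromethyl group in `FC(F)C1=CCSC1`. Everything else in the two reactants is identical, and the reaction as drawn for the first is `CC(=O)N(C)[C:9]1=[CH:7][CH2:6]S[CH2:3]1>>CC(=O)N(C)[c:9]1[cH:7][cH:6]s[cH:3]1.[H][H]`. In that one step H6-H3 forms, and H6-C6 and C3-H3 break. Of the two ring carbons that give up a hydrogen, C3 is bonded directly to C9, and C6 is linked to C9 through C7. The varied group sits next to a reacting atom, on a carbon that holds none of the breaking bonds.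

Three questions follow. How high is the barrier in each member? How do the two breaking bonds stand at the transition state, C3-H3 on the neighbour of C9 and H6-C6 beyond C7? What charge sits on C3, and where does the step end?

Unless something else is named, barriers are counted from the reactant at its lowest located minimum and given in electronic energy, in the gas phase, at ωB97M-V/def2-TZVP//B3LYP-D3(BJ)/def2-SVP. For the change of group, going from the acetyl(methyl)amino member to the difluoromethyl member raises the barrier in electronic energy above the reactant at its lowest located minimum at ωB97M-V/def2-TZVP//B3LYP-D3(BJ)/def2-SVP in the gas phase by 1.8 kcal/mol, from 62.4 kcal/mol to 64.2 kcal/mol.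

For the saddle point, bond orders are Wiberg bond orders in the IAO basis and charges are IAO charges, at B3LYP-D3(BJ)/def2-SVP. Bond by bond, C3-H3 is the one on the neighbour of C9, and H6-C6 is its counterpart across the sulfur. In the acetyl(methyl)amino member, H6-C6 at the transition state of the acetyl(methyl)amino member, 1.54 Å, and C3-H3, 1.54 Å, are about the same, and H6-C6 and C3-H3 are about equally far along at the transition state of the acetyl(methyl)amino member. In the difluoromethyl member, H6-C6 at the transition state of the difluoromethyl member, 1.55 Å, and C3-H3, 1.53 Å, are about the same, and H6-C6 and C3-H3 are about equally far along at the transition state of the difluoromethyl member. On the path as a whole, the transition state is central in both members. On C3, the neighbour of the varied group, the acetyl(methyl)amino member shows a charge of -0.29 e on C3 at the transition state of the acetyl(methyl)amino member and the difluoromethyl member shows a charge of -0.27 e on C3 at the transition state of the difluoromethyl member. Across the remaining reacting atoms, the two members are about the same in the H6-H3 distance, the H6-C6 distance, the C3-H3 distance, the charge on H6, the charge on C6 and the charge on H3, all at the transition state.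

The step ends at `CC(=O)N(C)c1ccsc1` or `FC(F)c1ccsc1` with the hydrogen molecule apart, and the calculation finds that the reaction energy in electronic energy between the separate, relaxed molecules of the two sides at ωB97M-V/def2-TZVP//B3LYP-D3(BJ)/def2-SVP in the gas phase for the acetyl(methyl)amino member, 16.1 kcal/mol, and that for the difluoromethyl member, 16.6 kcal/mol, are about the same. In the geometry calculation itself, the barrier in electronic energy above the reactant at its lowest located minimum at B3LYP-D3(BJ)/def2-SVP in the gas phase for the difluoromethyl member, 61.4 kcal/mol, is higher than that for the acetyl(methyl)amino member, 59.0 kcal/mol.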